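`CC(C)O[C:7]1=[C:4](C(F)(F)F)[N:8](C)[C:2](=[O:9])[C:6]1=O`

Notes on this ring, structures first. The reactant is a five-membered ring, and going round it the atoms are C7, C4, N8, C2 and C6. N8 carries a methyl group and sits between C4 and C2. C4 carries the trifluoromethyl group and is double-bonded to C7. C7 carries an isopropoxy group through its oxygen. C2 and C6 are neighbours in the ring, and each is a carbonyl carbon, with O9 on C2.

The step as drawn: `CC(C)O[C:7]1=[C:4](C(F)(F)F)[N:8](C)[C:2](=[O:9])[C:6]1=O>>CC(C)O[C:7](/[C:4](C(F)(F)F)=[N:8]/C)=[C:6]=O.[C-:2]#[O+:9]`. The step drawn here, read from left to right, is a loss of carbon monoxide from a pyrrole-2,3-dione to an imidoylketene.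

Reading the two sides against each other: two bonds break, N8-C2 and C2-C6, both of them ring bonds and both on C2. That opens the ring and sends C2 off with O9 as a separate molecule. C2 is the only ring atom that goes. The other four stay joined in one chain, C6, C7, C4, N8. Along that chain, N8-C4 rises to a double bond, C7-C4 drops to a single bond, and C6-C7 rises to a double bond; in the departing carbon monoxide, C2-O9 rises to a triple bond. N8 keeps its methyl group, C4 its trifluoromethyl group and C7 its isopropoxy group.

Conventions for all the energies below: the level is B3LYP-D3(BJ)/def2-SVP in the gas phase and the energies are given in electronic energy, unless something else is named; a barrier is counted from the minimum at the reactant end of the path. For the bonding numbers, the charges are IAO charges and the bond orders are of Wiberg's kind, in the IAO basis.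

The two bonds to watch along the path are N8-C2 and C2-C6. 25% into the stretch of the path in which the bonds change, the electronic energy at B3LYP-D3(BJ)/def2-SVP in the gas phase stands at 32.7 kcal/mol above the minimum at the reactant end of the path; N8-C2 is 1.65 Å long (bond order 0.82), C2-C6 is 1.89 Å long (0.65).

Where does the transition state lie? The transition state comes at 63% of the stretch of the path in which the bonds change.

How high is the barrier? The climb comes out as a barrier in electronic energy above the minimum at the reactant end of the path at B3LYP-D3(BJ)/def2-SVP in the gas phase that comes to 52.7 kcal/mol. Beside it stands a barrier in electronic energy above the minimum at the reactant end of the path at ωB97M-V/def2-TZVP//B3LYP-D3(BJ)/def2-SVP in the gas phase that comes to 50.1 kcal/mol.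

How far have the bond changes come at the transition state? Judged by how far the bond changes have come at the transition state, 79% on average (under 40% early, over 60% late), the transition state is late; the per cent of the stretch says where it lies on the way, which is another measure. Along the path the bonds change in one stage.

At the transition state itself the atom to look at is C2, bonded to both N8 and C6 in the reactant. 63% into the stretch of the path in which the bonds change, the electronic energy at B3LYP-D3(BJ)/def2-SVP in the gas phase stands at 52.7 kcal/mol above the minimum at the reactant end of the path; N8-C2 is 2.20 Å long (bond order 0.25), C2-C6 is 2.34 Å long (0.20).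

At 63% of that stretch the path is not yet at its end: the energy there lies 6.8 kcal/mol above the minimum at the product end of the path. The step as drawn carries a reaction energy of 45.9 kcal/mol in electronic energy between the minima at the two ends of the path at B3LYP-D3(BJ)/def2-SVP in the gas phase. With the geometries unchanged, a better level, ωB97M-V/def2-TZVP, gives this step a reaction energy of +37.1 kcal/mol.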